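Two bonds have to break in `COC(=O)C[C:5]1=[C:2](C(=O)OC)[C@H:9]2O[C@@H:7]1[CH:3]=[CH:8]2>>COC(=O)C[c:5]1[c:2](C(=O)OC)[cH:9]o[cH:7]1.[CH:8]#[CH:3]`, C9-C8 and C7-C3, and no bond forms between atoms that were apart. The reactant is a bicycle: a ring of six carbons, C2, C5, C7, C3, C8 and C9, with one oxygen atom bridging C7 and C9. That ring holds two carbon-carbon double bonds, C2-C5 and C3-C8. C2 carries a methyl ester directly, and C5 carries a methylene group that bears the second methyl ester; C3, C7, C8 and C9 each carry one hydrogen. Cutting C9-C8 and C7-C3 frees the two-carbon unit C3-C8 as a small molecule, acetylene, `[CH:8]#[CH:3]`. What remains is a five-membered ring of the oxygen atom, C7, C5, C2 and C9, and this ring is the furan `COC(=O)C[c:5]1[cH:7]o[cH:9][c:2]1C(=O)OC`. Its two side chains stand on the neighbouring carbons C2 and C5. The electrons can be booked round the six carbons of the drawn ring in three pairs. The pair of C9-C8 goes into C9-C2, which rises to a double bond. The second pair of C2-C5 goes into C5-C7, which rises to a double bond, while C2-C5 drops to a single bond. The pair of C7-C3 goes into C3-C8, which rises to a triple bond. The oxygen atom stays bonded to C7 and to C9, and both ester groups stay where they are. One molecule thus gives two. How high is the saddle point of this cleavage?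

Each number in a solvent rests on single points at the gas-phase geometries, in electronic energy at B3LYP-D3(BJ)/def2-SVP, and is set against the gas phase; the barrier is counted from the minimum at the reactant end of the path; up to 0.5 kcal/mol counts as about the same. For this cleavage the calculation gives a barrier of 36.4 kcal/mol in the gas phase. With the conductor-like model, acetonitrile raises the barrier by 0.4 kcal/mol; toluene raises it by 0.2 kcal/mol: both count as about the same as in the gas phase. With SMD, acetonitrile raises the barrier by 1.2 kcal/mol; toluene raises it by 1.3 kcal/mol. For toluene SMD leaves the barrier 1.1 kcal/mol above the conductor-like model's, the larger of the two gaps between the models. By charge is meant the IAO charge. The labelled atoms are the six ring carbons of the bicycle as drawn, C2, C3, C5, C7, C8 and C9: at them C9-C8 and C7-C3 break, C9-C2 and C5-C7 rise to double bonds, C3-C8 rises to a triple bond, and C2-C5 drops to a single bond. The labelled atoms bear about as much charge, whatever its sign, at the transition state as at the reactant end of the path. In every 100 steps computed alike whose labelled atoms bear about as much charge, signs aside, at the transition state, acetonitrile in the conductor-like model lowers the barrier in 47, raises it in 18 and leaves it about the same in 35: this step belongs to the 35 with about the same barrier; in SMD acetonitrile raises this step's barrier.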